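`c1cc([C:3](COC/[CH:8]=[CH:2]/[CH:5]=[CH2:4])=[CH2:6])co1`

Look first at what sits on the reacting atoms. C3 carries a furan ring, attached at that ring's third position, and it is doubly bonded to C6, a methylene end. C3 also holds a chain of methylene, oxygen and methylene that runs to C8. C8 opens a conjugated run of two double bonds, C8 to C2 and C5 to C4, and C4 is a second methylene end. Here is the step as drawn: `c1cc([C:3](COC/[CH:8]=[CH:2]/[CH:5]=[CH2:4])=[CH2:6])co1>>c1cc([C@:3]23COC[C@H:8]2[CH:2]=[CH:5][CH2:4][CH2:6]3)co1`.

As drawn, from left to right, this step is an intramolecular Diels-Alder reaction.

Which bonds change? C4-C6 and C8-C3 form as new bonds. C5-C2 rises to a double bond, while C4-C5, C2-C8 and C6-C3 each drop to a single bond. The product as drawn holds a six-membered carbon ring fused to a five-membered ring with the oxygen in it. The transition state in question has a cis ring fusion.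

What would you expect from the structures alone? The forecaster reasoned that the alkene was unactivated apart from a weakly conjugating furyl group. The diene would have to adopt its s-cis form at some cost. The quaternary centre forming at C3 should add to the price. The forecaster concluded that the barrier would be that of a thermal, unactivated intramolecular case. For the overall energy, the forecaster reasoned that two pi bonds would become two sigma bonds, so the step should release a great deal of energy. It expected the fused product with its quaternary carbon to give some of that back.

How high is the climb? What follows is electronic energy at ωB97M-V/def2-TZVP on geometries from B3LYP-D3(BJ)/def2-SVP in the gas phase wherever nothing else is named, with each barrier counted from the reactant at its lowest located minimum. The calculation gives a 25.0 kcal/mol barrier in electronic energy above the reactant at its lowest located minimum at ωB97M-V/def2-TZVP//B3LYP-D3(BJ)/def2-SVP in the gas phase. The blind forecast of 26.0 kcal/mol for the barrier in electronic energy above the reactant at its lowest located minimum at ωB97M-V/def2-TZVP//B3LYP-D3(BJ)/def2-SVP in the gas phase lies 1.0 kcal/mol over the calculated value and counts as a hit.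

Zero-point energy comes next, and you reach a 25.9 kcal/mol barrier in electronic energy with zero-point energy above the reactant at its lowest located minimum at ωB97M-V/def2-TZVP//B3LYP-D3(BJ)/def2-SVP in the gas phase.

What is the enthalpy of activation? It is the heat taken up at constant pressure on the way to the saddle point. For this step you find a 24.5 kcal/mol barrier in enthalpy above the reactant at its lowest located minimum at ωB97M-V/def2-TZVP//B3LYP-D3(BJ)/def2-SVP in the gas phase. Going from electronic energy to enthalpy at B3LYP-D3(BJ)/def2-SVP in the gas phase moves the barrier, counted from the reactant at its lowest located minimum, by 0.5 kcal/mol, which counts as about the same.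

And free energy? Going from electronic energy to free energy (harmonic, 1 atm) at B3LYP-D3(BJ)/def2-SVP in the gas phase raises the barrier, counted from the reactant at its lowest located minimum, by 4.4 kcal/mol. The barrier itself stands as a 29.4 kcal/mol barrier in free energy (harmonic, 1 atm) above the reactant at its lowest located minimum at ωB97M-V/def2-TZVP//B3LYP-D3(BJ)/def2-SVP in the gas phase. Turn to the low modes and you get a 28.1 kcal/mol barrier in free energy (low modes after Grimme, 1 atm) above the reactant at its lowest located minimum at ωB97M-V/def2-TZVP//B3LYP-D3(BJ)/def2-SVP in the gas phase.

What about the standard state? Here you find a 28.1 kcal/mol barrier in free energy (low modes after Grimme, 1 M) above the reactant at its lowest located minimum at ωB97M-V/def2-TZVP//B3LYP-D3(BJ)/def2-SVP in the gas phase. The harmonic counterpart is a 29.4 kcal/mol barrier in free energy (harmonic, 1 M) above the reactant at its lowest located minimum at ωB97M-V/def2-TZVP//B3LYP-D3(BJ)/def2-SVP in the gas phase.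

Where does the step lead? The path ends at a -40.0 kcal/mol reaction energy in electronic energy between the minima at the two ends of the path at ωB97M-V/def2-TZVP//B3LYP-D3(BJ)/def2-SVP in the gas phase. The same path has a -34.9 kcal/mol reaction energy in electronic energy between the minima at the two ends of the path at B3LYP-D3(BJ)/def2-SVP in the gas phase. The two sides have a -37.7 kcal/mol reaction energy in electronic energy between the separate, relaxed molecules of the two sides at ωB97M-V/def2-TZVP//B3LYP-D3(BJ)/def2-SVP in the gas phase. The blind forecast of -36.0 kcal/mol for the reaction energy in electronic energy between the separate, relaxed molecules of the two sides at ωB97M-V/def2-TZVP//B3LYP-D3(BJ)/def2-SVP in the gas phase lies 1.7 kcal/mol over the calculated value and counts as a hit.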